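Let us begin with what is on the board, `O=[C:5]=[CH:9]F` and `[O:3]=[CH:8]C1CC1`. In the first molecule, C5 is the middle carbon of the ketene, with the ketene oxygen on one side and C9 on the other. C9 carries a fluorine and a hydrogen. In the second molecule, C8 is the aldehyde carbon, double-bonded to O3, and it carries a hydrogen and a cyclopropyl group. The product `O=C1O[C@@H](C2CC2)[C@H]1F` is drawn with a four-membered ring containing one oxygen, and the fluorine and the cyclopropyl group stand on neighbouring ring carbons. The ketene oxygen stays outside that ring as a carbonyl oxygen.

Two bonds form, C9-C8 and C5-O3. C9-C5 drops to a single bond, and C8-O3 drops to a single bond.

Next we write up a forecaster's reasoning, and we leave the calculation aside for a moment. The forecaster reasoned that C5 should be strongly electrophilic, and that O3 should be the nucleophilic end of the carbonyl. It reasoned that the fluorine on C9 should stabilize the negative charge building on the ketene fragment. The forecaster concluded that C5-O3 should run ahead, and that C9-C8 should close later. The forecaster judged that one strong polar contact would dominate the transition state while the second bond would still be long, and it expected a central position. The forecaster reasoned that an uncatalysed addition of this kind should be sluggish, but it also reasoned that the fluorine should activate the ketene. The forecaster pictured no intermediate between the two bond formations, and it expected two stages through a single transition state.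

Now we turn to the calculation and agree on our conventions. Energies are given in electronic energy at B3LYP-D3(BJ)/def2-SVP in the gas phase, unless something else is named, and a barrier is counted from the complex of the two partners. For the bonds, the bond orders are of Wiberg's kind, in the IAO basis.

We mark two distances on the board, C9-C8 and C5-O3, and we walk along the path from the reactant end. At 25% of the stretch of the path in which the bonds change the electronic energy at B3LYP-D3(BJ)/def2-SVP in the gas phase is 15.8 kcal/mol above the complex of the two partners, with C9-C8 at 2.65 Å (bond order 0.09), C5-O3 at 1.77 Å (0.39).

Where on the path does the saddle point sit? The transition state lies at 45% of the stretch of the path in which the bonds change. As for its place, the blind forecast that the transition state would be central holds: judged by how far the bond changes have come, the transition state is central.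

How high is that saddle point? The calculation assigns it a barrier in electronic energy above the complex of the two partners at B3LYP-D3(BJ)/def2-SVP in the gas phase that comes to 18.9 kcal/mol. Right beside it we write a barrier in electronic energy above the complex of the two partners at ωB97M-V/def2-TZVP//B3LYP-D3(BJ)/def2-SVP in the gas phase that comes to 21.5 kcal/mol. The blind forecast of 24.0 kcal/mol for the barrier in electronic energy above the complex of the two partners at B3LYP-D3(BJ)/def2-SVP in the gas phase was 5.1 kcal/mol too high.

Do the two bonds change together or one after the other? In the saddle-point structure, we compare the two forming bonds. At the transition state, C9-C8 is less advanced than C5-O3. Along the whole stretch, C5-O3 reaches half of its change at 35% of the stretch of the path in which the bonds change, and C9-C8 reaches half of its change at 59% of that stretch. Turning to the sequence, the blind forecast that C5-O3 would change before C9-C8 along the path holds: along the path C5-O3 changes before C9-C8.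

What remains is the product end, where we look again at the same two distances. At 97% of the stretch of the path in which the bonds change the electronic energy at B3LYP-D3(BJ)/def2-SVP in the gas phase is 14.6 kcal/mol below the complex of the two partners, with C9-C8 at 1.65 Å (bond order 0.90), C5-O3 at 1.38 Å (0.99). The blind forecast that the path would run in two stages does not hold: along the path the bonds change in one stage.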